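The forecaster thought first of a fragmentation in which four atoms must work as one ring. The starting molecule `C=C(C)/[C:4](=[N:5]/[CH:7]=C)[OH:9]` carries a hydroxyl group on C4, an isopropenyl group on the same carbon, and a vinyl group whose inner carbon C7 is attached to N5. The products are `C=[CH:7][OH:9]` and `C=C(C)[C:4]#[N:5]`. Reading the two sides against each other, C7-O9 forms, N5-C7 breaks and C4-O9 breaks. The hydroxyl oxygen thus moves from C4 to C7 and keeps its hydrogen, and the reacting atoms C4, N5, C7 and O9 form a ring of four atoms at the transition state.

The forecaster reasoned that a thermal shift through four centres would be electronically disfavoured, because the orbital phases could not all be matched in such a ring. It reasoned that the isopropenyl group should stabilise the developing cyano group through conjugation, and, mistakenly, that the vinyl group should spread a partial positive charge arising on C7; that carbon is itself part of the double bond, so a charge there gains no allylic delocalisation. In the forecaster's view these aids would weigh little against the four-centre topology, and the barrier was expected to be the one typical of such shifts. The forecaster argued that breaking and forming should run almost synchronously. The breaking C4-O9 was expected to be stretched beyond a single bond yet still uncleaved, and the forming C7-O9 was expected to be somewhat longer than it. The forecaster concluded that a saddle point with two such carbon-oxygen distances and a partly broken bond to nitrogen should lie midway along the path.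

The geometry comes first. The optimised saddle point has a single imaginary frequency of 818i cm-1. In the starting minimum the bond from the hydroxyl oxygen to its carbon is found as a C4-O9 distance of 1.35 Å at the reactant end of the path, and the saddle point shows a C4-O9 distance of 1.68 Å at the transition state. On this departing bond, the forecast of 1.85 Å for C4-O9 came out 0.17 Å too long. The new bond to the vinyl carbon appears as a C7-O9 distance of 1.65 Å, against a C7-O9 distance of 1.36 Å at the product end of the path. The blind forecast of 1.95 Å for C7-O9 at the transition state came out 0.30 Å too long. The third side of the ring goes from an N5-C7 distance of 1.39 Å at the reactant end of the path to an N5-C7 distance of 1.80 Å at the transition state.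

How far have the bonds come at this point? One convention is needed: by bond order is meant the Wiberg bond order in the IAO basis, by charge the IAO charge, at B3LYP-D3(BJ)/def2-SVP. The fourth side of the ring is found as C4-N5 with a bond order of 2.16 at the transition state. For the vinyl carbon's two bonds, C7-O9 has covered 58% of the way to its product bond order, and N5-C7 has covered 53% of the way to its product bond order. For the bond at C4, C4-O9 has covered 50% of the way to its product bond order. Over the set, the three forming and breaking bonds have made 54% of their change in bond order on average. As to the place of the saddle point, the blind forecast that the transition state would be central holds: the transition state is central.

The energy remains, and its convention is this: unless something else is named, an energy here is an electronic energy at ωB97M-V/def2-TZVP on geometries from B3LYP-D3(BJ)/def2-SVP in the gas phase, and a barrier is counted from the minimum at the reactant end of the path. The change between the two ends of the path is a reaction energy in electronic energy between the minima at the two ends of the path at ωB97M-V/def2-TZVP//B3LYP-D3(BJ)/def2-SVP in the gas phase that comes to 11.7 kcal/mol. The climb to the four-membered saddle point comes out as a barrier of 90.0 kcal/mol in electronic energy above the minimum at the reactant end of the path at ωB97M-V/def2-TZVP//B3LYP-D3(BJ)/def2-SVP in the gas phase. For this height, the blind forecast of 61.0 kcal/mol for the barrier in electronic energy above the minimum at the reactant end of the path at ωB97M-V/def2-TZVP//B3LYP-D3(BJ)/def2-SVP in the gas phase came out 29.0 kcal/mol too low.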